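`C[C@@]1(C(F)(F)F)C[C@:5]2(C)[N:2]=[N:6][C@H:9]1[N:8]=[N:7]2`

C5 carries a methyl group and is joined to a ring methylene. C9 carries a single hydrogen and is joined to a quaternary carbon that bears a second methyl group and the trifluoromethyl group. These two carbons are the bridgeheads of the bicycle `C[C@@]1(C(F)(F)F)C[C@:5]2(C)[N:2]=[N:6][C@H:9]1[N:8]=[N:7]2`. One bridge runs through N2 and N6, a second through N7 and N8, and the third is the two-carbon link through the methylene and the quaternary carbon. Each of the two nitrogen bridges is an azo unit, drawn with a double bond.

Which bonds must change? C5-N7 breaks and N8-C9 breaks. The atoms N7 and N8 leave as dinitrogen, `[N:8]#[N:7]`, and N7-N8 becomes its triple bond. In the ring that remains, C5-N2 rises to a double bond, C9-N6 rises to a double bond, and N6-N2 drops to a single bond. That ring, in `CC1=NN=C[C@](C)(C(F)(F)F)C1`, has six members.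

How high should the barrier be? The forecaster reasoned that a bicycle with two weak azo units would give way to a relaxed ring and triply bonded dinitrogen with a large release of energy. The forecaster expected a low barrier, because the azo unit that remains would pass into a conjugated chain.

Would the two breaking bonds go in step? The forecaster reasoned that they were unequal. The methyl group on C5 and the forming double bond to N2 should ease the stretch of C5-N7. The trifluoromethyl group beside C9 would disfavour charge or radical character building there. The forecaster concluded that C5-N7 would lengthen ahead of N8-C9, and that one continuous stage would carry both bonds with no intermediate between.

Where on the path should the saddle point lie? The forecaster judged that it would be early, because the step should release much energy over a low barrier. Both bridge bonds would then be stretched only in part at the saddle point, with dinitrogen still bound.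

Now to the calculation, and to the saddle point itself. What follows is electronic energy at B3LYP-D3(BJ)/def2-SVP in the gas phase wherever nothing else is named, with each barrier counted from the minimum at the reactant end of the path. By bond order is meant the Wiberg bond order in the IAO basis, by charge the IAO charge. The two bridge bonds are the ones to look at. The transition state comes at 29% of the stretch of the path in which the bonds change: at 29% of the stretch of the path in which the bonds change the electronic energy at B3LYP-D3(BJ)/def2-SVP in the gas phase is 9.2 kcal/mol above the minimum at the reactant end of the path, with C5-N7 at 1.83 Å (bond order 0.54), N8-C9 at 1.80 Å (0.58). On its place along the path: the blind forecast that the transition state would be early does not hold: judged by how far the bond changes have come, the transition state is central.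

How high is that saddle point? The calculation gives the step a barrier of 9.2 kcal/mol in electronic energy above the minimum at the reactant end of the path at B3LYP-D3(BJ)/def2-SVP in the gas phase. Beside it stands a barrier of 11.9 kcal/mol in electronic energy above the minimum at the reactant end of the path at ωB97M-V/def2-TZVP//B3LYP-D3(BJ)/def2-SVP in the gas phase. The blind forecast of 15.0 kcal/mol for the barrier in electronic energy above the minimum at the reactant end of the path at B3LYP-D3(BJ)/def2-SVP in the gas phase lies 5.8 kcal/mol over the calculated value.

Do C5-N7 and N8-C9 move one after the other? At the transition state, C5-N7 and N8-C9 are about equally far along. For each bond on its own, C5-N7 is half changed at 33% of the stretch of the path in which the bonds change, and N8-C9 is half changed at 35% of that stretch. As for the sequence, the blind forecast that C5-N7 would change before N8-C9 along the path does not hold: along the path C5-N7 and N8-C9 change together.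

What remains of the bridge bonds near the product end of the stretch? At 98% of the stretch of the path in which the bonds change the electronic energy at B3LYP-D3(BJ)/def2-SVP in the gas phase is 18.6 kcal/mol below the minimum at the reactant end of the path, with C5-N7 at 2.47 Å (bond order 0.05), N8-C9 at 2.44 Å (0.06).

And the shape of the whole path? The blind forecast that the path would run in one stage holds: along the path the bonds change in one stage.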